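The forecaster could see the structures, the bonds that change, the level and the medium. It could see no number of the calculation. I begin where it began, with the drawing: `[NH:5]=[NH:4].C/[N:9]=[CH:6]/c1cccc(F)c1>>C[NH:9][CH2:6]c1cccc(F)c1.[N:5]#[N:4]`. The step drawn here, read from left to right, is a transfer of two hydrogens from cis-diimide to an imine. Partner A is `[NH:5]=[NH:4]`, which bears H5, N4, N5 and H4, and partner B is `C/[N:9]=[CH:6]/c1cccc(F)c1`, which bears C6 and N9.

I read the drawing atom by atom. On the left H5 sits on N5 and H4 sits on N4. On the right the former H5 sits on C6 and the former H4 sits on N9. So two bonds form, H5-C6 and H4-N9, and two break, H5-N5 and N4-H4. C6-N9 drops to a single bond. N5 and N4 are left bonded only to each other, drawn with a triple bond. A methyl group stands on N9. The ring on C6 carries a fluorine. That is all the drawing gives me, and I commit to it.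

Now the forecaster's path from here. It reasoned that N9 would be the basic end of the imine. The forecaster expected H4 to move to N9 as the more protic hydrogen, while H5 should move to C6 with hydride-like character. The forecaster thought the methyl group would help N9 accept H4. It thought the fluorinated ring would make C6 a better hydride acceptor. It reasoned that both effects should lower the barrier against an alkene without such groups. The forecaster concluded with one figure for the barrier above the complex. Then it turned to the lengths. The forecaster expected N4-H4 to be stretched, since the incipient triple bond should weaken the bonds of the diimide. It expected H4-N9 to be the longer of the two, since transfer to a nitrogen acceptor should reach the saddle before the new bond has developed. The forecaster reasoned that the strong new triple bond should pull the transition state toward the reactant side. From the two lengths the forecaster concluded that the transition state would be central.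

Now the calculation, and I take one question at a time. The level is ωB97M-V/def2-TZVP//B3LYP-D3(BJ)/def2-SVP in the gas phase and the energies are given in electronic energy, unless something else is named; a barrier is counted from the complex of the two partners. By bond order is meant the Wiberg bond order in the IAO basis, by charge the IAO charge, at B3LYP-D3(BJ)/def2-SVP.

I go to the height. It comes out as a barrier of 9.2 kcal/mol in electronic energy above the complex of the two partners at ωB97M-V/def2-TZVP//B3LYP-D3(BJ)/def2-SVP in the gas phase. The blind forecast of 20.0 kcal/mol for the barrier in electronic energy above the complex of the two partners at ωB97M-V/def2-TZVP//B3LYP-D3(BJ)/def2-SVP in the gas phase was 10.8 kcal/mol too high. The step as a whole comes to a reaction energy of -67.4 kcal/mol in electronic energy between the minima at the two ends of the path at ωB97M-V/def2-TZVP//B3LYP-D3(BJ)/def2-SVP in the gas phase.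

Next, the motion at the saddle point, which carries a single imaginary frequency of 905i cm-1. H4-N9 makes up 46% of the stretching of the four forming and breaking bonds in the imaginary mode, and N4-H4 makes up 32% of the stretching of the four forming and breaking bonds in the imaginary mode. H5-C6 makes up 15% of the stretching of the four forming and breaking bonds in the imaginary mode, and H5-N5 makes up 7% of the stretching of the four forming and breaking bonds in the imaginary mode. Along the path the bonds change in one stage.

Now the lengths, one hydrogen at a time. The bond that H4 leaves shows N4-H4 measuring 1.06 Å at the reactant end of the path and N4-H4 measuring 1.19 Å at the transition state. The forecast of 1.25 Å for N4-H4 was 0.06 Å too long, which counts as a hit. The bond that H4 enters shows H4-N9 measuring 1.02 Å at the product end of the path and H4-N9 measuring 1.40 Å at the transition state. The forecast of 1.35 Å for H4-N9 was 0.05 Å too short, which counts as a hit. The other hydrogen, H5, shows H5-N5 measuring 1.14 Å and H5-C6 measuring 1.71 Å.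

I ask what the two partners pay. The electronic distortion energy of partner A at B3LYP-D3(BJ)/def2-SVP in the gas phase, 11.3 kcal/mol, is larger than that of partner B, 4.5 kcal/mol. Then comes an electronic interaction energy of -22.2 kcal/mol between the two distorted partners at the transition state at B3LYP-D3(BJ)/def2-SVP in the gas phase. On charge, partner A has given up 0.10 e of charge at the transition state, and partner B has taken up 0.10 e of charge at the transition state.

One question remains: how far has the step come at the saddle? The two old bonds stand at a bond order of 0.71 for H5-N5 at the transition state and a bond order of 0.58 for N4-H4. The two new ones stand at a bond order of 0.18 for H5-C6 and a bond order of 0.33 for H4-N9. Beside these I note a bond order of 1.51 for C6-N9 and a bond order of 2.20 for N5-N4. H5-N5 has covered 19% of the way to its product bond order, and H5-C6 has covered 17% of the way to its product bond order. N4-H4 has covered 30% of the way to its product bond order, and H4-N9 has covered 30% of the way to its product bond order. The four forming and breaking bonds have made 24% of their change in bond order on average. The blind forecast that the transition state would be central does not hold: this is an early transition state.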